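The forecaster could see the drawn structures and the list of bonds that change. It could see no number from any calculation. I begin where it began, with the step itself: `C[C:7]1=[C:1](c2ccccc2F)[O:2][C:6](=[O:4])[C:9]1=[O:5]>>C[C:7]([C:1](c1ccccc1F)=[O:2])=[C:9]=[O:5].[C-:6]#[O+:4]`. I read the left side with care. The reactant holds a five-membered ring. Its members in order are C7, C1, O2, C6 and C9. C7 carries the methyl group. C1 carries the fluorophenyl group, and C7 and C1 share the ring double bond. C6 holds O4 as a carbonyl, and C9 holds O5 as a carbonyl. The two carbonyl carbons sit side by side.

Now the right side. C6 and O4 stand alone there. Two bonds break: O2-C6 and C6-C9. O2-C1 rises to a double bond. C9-C7 rises to a double bond. C7-C1 drops to a single bond. C6-O4 rises to a triple bond. I commit to that reading and move on.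

The step drawn here, read from left to right, is a loss of carbon monoxide from a furan-2,3-dione to an alpha-oxoketene.

What did the forecaster make of it? It reasoned that a bond between two carbonyl carbons would be intrinsically weak. It expected C6-C9 to stretch a long way at the transition state. The forecaster judged O2-C6 to be stronger and more polar. It reasoned that stretching that bond alone would leave charge separation. It expected O2-C6 to stretch much less than C6-C9. The forecaster expected a central transition state, with one bond largely gone and the other substantially intact. The forecaster reasoned that carbon monoxide would leave as a very stable molecule. It thought the conjugated aryl ketone would help as well. It guessed its figure for the barrier from those two points.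

Now I turn to the calculation, one item at a time. How far does O2-C6 go? The optimised reactant has O2-C6 measuring 1.38 Å at the reactant end of the path. The saddle point has O2-C6 measuring 2.12 Å at the transition state. The forecast of 1.70 Å for O2-C6 is 0.42 Å shorter than the calculated value.

I take the other breaking bond the same way. The ring starts with C6-C9 measuring 1.55 Å at the reactant end of the path. The saddle point has C6-C9 measuring 2.13 Å at the transition state. The forecast of 2.05 Å for C6-C9 is 0.08 Å shorter than the calculated value and counts as a hit.

Is this structure a real saddle point? It carries a single imaginary frequency of 208i cm-1. What moves in that mode? O2-C6 makes up 36% of the stretching of the two breaking bonds in the imaginary mode, and C6-C9 makes up 64% of the stretching of the two breaking bonds in the imaginary mode.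

Lengths alone leave me short of a measure of bonding, so I fetch one. The charges are IAO charges and the bond orders are of Wiberg's kind, in the IAO basis, at B3LYP-D3(BJ)/def2-SVP. At the saddle point the two breaking bonds stand with O2-C6 with a bond order of 0.22 at the transition state and C6-C9 with a bond order of 0.32. How far have they come? O2-C6 has covered 79% of the way to its product bond order. C6-C9 has covered 64% of the way to its product bond order. On average the two breaking bonds stand at 72% of their change in bond order. On the place of the saddle point along the path: the blind forecast that the transition state would be central does not hold: this is a late transition state.

I look around the rest of the ring at that same point. The optimised structure has O2-C1 with a bond order of 1.59 at the transition state and C9-C7 with a bond order of 1.43. Beside them stands C7-C1 with a bond order of 1.19. Along the path the bonds change in one stage.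

That leaves the energy, and I need its terms fixed. Energies are given in electronic energy at ωB97M-V/def2-TZVP//B3LYP-D3(BJ)/def2-SVP in the gas phase, unless something else is named, and a barrier is counted from the reactant at its lowest located minimum. What separates the two sides of the step? The calculation has a reaction energy in electronic energy between the separate, relaxed molecules of the two sides at ωB97M-V/def2-TZVP//B3LYP-D3(BJ)/def2-SVP in the gas phase that comes to 16.6 kcal/mol.

What does a surrounding medium do to the climb? I try two cases. Going from the gas phase to the SMD (solvation model based on density) continuum model of toluene at B3LYP-D3(BJ)/def2-SVP, in electronic energy, raises the barrier, counted from the reactant at its lowest located minimum, by 2.9 kcal/mol. Going from the gas phase to the SMD (solvation model based on density) continuum model of acetonitrile at B3LYP-D3(BJ)/def2-SVP, in electronic energy, raises the barrier, counted from the reactant at its lowest located minimum, by 4.3 kcal/mol.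

Now the height of the climb itself, method by method. On the geometries optimised at B3LYP-D3(BJ)/def2-SVP, the saddle point's and those of the minima on both sides, the barrier in electronic energy above the reactant at its lowest located minimum in the gas phase comes to 34.0 kcal/mol at B3LYP-D3(BJ)/def2-SVP, 29.8 kcal/mol at B3LYP-D3(BJ)/def2-TZVP, 33.6 kcal/mol at ωB97X-D/6-311+G(d,p), 34.5 kcal/mol at ωB97X-D/def2-TZVP and 32.4 kcal/mol at ωB97M-V/def2-TZVP. The blind forecast of 30.0 kcal/mol for the barrier in electronic energy above the reactant at its lowest located minimum at ωB97M-V/def2-TZVP//B3LYP-D3(BJ)/def2-SVP in the gas phase lies 2.4 kcal/mol under the calculated value.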